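Which groups sit at the reacting atoms of `C[N+:3](C)([CH2-:5])[CH2:7][CH2:4]C1CC1>>C[N:3](C)[CH3:5].C1CC1[CH:4]=[CH2:7]`? N3 carries the positive charge and two methyl groups, C5 carries the negative charge, and C4 carries a cyclopropyl group. As drawn, from left to right, this step is an alpha',beta elimination of a free ammonium ylide over five centres, the ylide carbon taking the beta hydrogen, giving an alkene and a tertiary amine. What is the reactant? It is an ammonium ylide: N3 bears C5 and C7 beside its methyl groups, and C7 links it to C4, which holds H4 and one further hydrogen. Which bonds change? H4 passes from C4 to C5: H4-C5 forms and H4-C4 breaks. C7-N3 breaks, and C4-C7 rises to a double bond. What do you get? `C[N:3](C)[CH3:5]` is trimethylamine, with C5 as a methyl group on N3, and `[CH2:7]=[CH:4]C1CC1` is vinylcyclopropane, with C4 and C7 as its vinyl group. Neither product carries a formal charge. A solvent model enters by single points alone, on the geometries optimised in the gas phase; barriers are told in electronic energy, at B3LYP-D3(BJ)/def2-SVP; as its zero a barrier has the reactant at its lowest located minimum. This step's barrier is 7.4 kcal/mol in the gas phase and 13.4 kcal/mol in a conductor-like polarizable continuum model of acetonitrile: a change of +6.0 kcal/mol. Among the steps counted for the class, 35 in all, a median shift of +6.3 kcal/mol is found, and a span of +4.5 kcal/mol to +7.9 kcal/mol for eight of ten; this step belongs to those counted and lies within that span. For a further step that belongs to this class, the barrier in the conductor-like model of acetonitrile is estimated as the one in the gas phase plus 6.3 kcal/mol; that estimate has a margin of 1.8 kcal/mol, the span's greatest distance from the median; the margin tells how well the one medium's barrier can stand in for the other's, nothing on the continuum model's accuracy. Carried out on this step, the rule gives 7.4 kcal/mol plus 6.3 kcal/mol, that is 13.7 kcal/mol, beside 13.4 kcal/mol computed in the conductor-like model of acetonitrile, so that 0.3 kcal/mol lies between the two, inside the margin; had nothing been added, 6.0 kcal/mol would lie between the two. B3LYP-D3(BJ)/def2-SVP puts this step's gas-phase barrier too low: on the same geometries ωB97M-V/def2-TZVP gives 16.8 kcal/mol.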